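`c1csc(/[CH:8]=[CH:2]/[CH:4]=[CH2:7])c1.C=CC(=O)[CH:3]=[CH2:9]`

The ring of six atoms in which the bonds change, C8, C2, C4, C7, C9 and C3, can be traced in the reaction `c1csc(/[CH:8]=[CH:2]/[CH:4]=[CH2:7])c1.C=CC(=O)[CH:3]=[CH2:9]>>C=CC(=O)[C@@H:3]1[C@@H:8](c2cccs2)[CH:2]=[CH:4][CH2:7][CH2:9]1`. The step drawn here, read from left to right, is a Diels-Alder reaction. C8, C2, C4 and C7 form the open four-carbon chain of `[CH2:7]=[CH:4]/[CH:2]=[CH:8]/c1cccs1`, which carries the thiophene ring on C8. C3 and C9 are one of the two terminal vinyl units of `C=CC(=O)[CH:3]=[CH2:9]`, and C3 is the carbon bonded to the carbonyl group. Two bonds form, C7-C9 and C8-C3, and the ring closes. In the same step, C7-C4, C2-C8 and C9-C3 each drop to a single bond, and C4-C2 rises to a double bond. The product `C=CC(=O)[C@H:3]1[CH2:9][CH2:7][CH:4]=[CH:2][C@@H:8]1c1cccs1` keeps the thiophene ring on C8 and the carbonyl group, with its remaining vinyl unit, on C3. The transition state is exo, with the carbonyl group s-cis to the reacting C9-C3 double bond.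

How high does this saddle point stand above the two separated reactants? What becomes of that height when the bare electronic energy gives way to the other kinds of energy? And how far does the answer move with the treatment of low modes and with the standard state?

The setting, unless another is named: electronic energy, ωB97M-V/def2-TZVP//B3LYP-D3(BJ)/def2-SVP, the gas phase, with a barrier measured from the separated molecules. For this step the calculation finds a 13.1 kcal/mol barrier above the separated molecules, in electronic energy at ωB97M-V/def2-TZVP//B3LYP-D3(BJ)/def2-SVP in the gas phase.

Zero-point energy is the vibrational energy that a molecule keeps even in its lowest vibrational state. With that term in place, the same saddle point shows a 15.0 kcal/mol barrier above the separated molecules, in electronic energy with zero-point energy at ωB97M-V/def2-TZVP//B3LYP-D3(BJ)/def2-SVP in the gas phase. Expressed as a shift, the barrier, counted from the separated molecules, rises by 1.9 kcal/mol when electronic energy with zero-point energy takes the place of electronic energy at B3LYP-D3(BJ)/def2-SVP in the gas phase. Enthalpy is the next kind of energy, and here the saddle point stands at a 14.2 kcal/mol barrier above the separated molecules, in enthalpy at ωB97M-V/def2-TZVP//B3LYP-D3(BJ)/def2-SVP in the gas phase. Expressed in the same way, the barrier, counted from the separated molecules, rises by 1.1 kcal/mol when enthalpy takes the place of electronic energy at B3LYP-D3(BJ)/def2-SVP in the gas phase.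

Free energy comes next, with every vibration treated as harmonic, and the calculation arrives at a 27.9 kcal/mol barrier above the separated molecules, in free energy (harmonic, 1 atm) at ωB97M-V/def2-TZVP//B3LYP-D3(BJ)/def2-SVP in the gas phase. Under the low-mode treatment, the saddle point comes out at a 28.9 kcal/mol barrier above the separated molecules, in free energy (low modes after Grimme, 1 atm) at ωB97M-V/def2-TZVP//B3LYP-D3(BJ)/def2-SVP in the gas phase. The standard state remains to be changed. The harmonic treatment then yields a 26.1 kcal/mol barrier above the separated molecules, in free energy (harmonic, 1 M) at ωB97M-V/def2-TZVP//B3LYP-D3(BJ)/def2-SVP in the gas phase. The low-mode treatment yields a 27.0 kcal/mol barrier above the separated molecules, in free energy (low modes after Grimme, 1 M) at ωB97M-V/def2-TZVP//B3LYP-D3(BJ)/def2-SVP in the gas phase. Set against the bare electronic energy, the barrier, counted from the separated molecules, rises by 13.9 kcal/mol when free energy (low modes after Grimme, 1 M) takes the place of electronic energy at B3LYP-D3(BJ)/def2-SVP in the gas phase.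

Where does the step lead? The path ends with a -39.8 kcal/mol reaction energy between the minima at the two ends of the path, in electronic energy at ωB97M-V/def2-TZVP//B3LYP-D3(BJ)/def2-SVP in the gas phase. The same minima give a -34.2 kcal/mol reaction energy between the minima at the two ends of the path, in electronic energy at B3LYP-D3(BJ)/def2-SVP in the gas phase.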